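I start from the drawing: `C[N-:1][N+:8]#[C:4]c1ccc(F)cc1.C[C:9]#[C:5]C(F)(F)F>>C[n:1]1[n:8][c:4](-c2ccc(F)cc2)[c:5](C(F)(F)F)[c:9]1C`. N1 carries a methyl group and the formal negative charge. N8 sits next to it with the formal positive charge. N8 is triple-bonded to C4, and C4 carries a fluorophenyl ring. On the other molecule, C5 and C9 share a triple bond. C9 carries a methyl group. C5 carries a trifluoromethyl group.

The step drawn here, read from left to right, is a 1,3-dipolar cycloaddition of a nitrile imine to an alkyne.

So I need two new bonds: C4-C5 forms and N1-C9 forms. The product ring as drawn has five atoms. The two methyl groups end up on neighbouring ring atoms.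

What should the barrier be? The forecaster reasoned that the dipole was a high-energy partner with a small frontier-orbital gap. It reasoned that the trifluoromethyl group would lower the empty orbital of the alkyne. The forecaster judged that the aryl group would add some conjugative stabilization and slightly raise the barrier.

And the energy of the whole step? The forecaster reasoned that pi bonds would be traded for two strong sigma bonds and a new aromatic ring. It thought the internal alkyne would temper the gain slightly.

Now I commit to numbers. Here the level is ωB97M-V/def2-TZVP//B3LYP-D3(BJ)/def2-SVP in the gas phase, energies are told in electronic energy and a barrier is measured from the separated molecules, save where something else is named. The calculation finds a barrier that comes to 3.1 kcal/mol above the separated molecules, in electronic energy at ωB97M-V/def2-TZVP//B3LYP-D3(BJ)/def2-SVP in the gas phase. The blind forecast of 11.0 kcal/mol for the barrier in electronic energy above the separated molecules at ωB97M-V/def2-TZVP//B3LYP-D3(BJ)/def2-SVP in the gas phase came out 7.9 kcal/mol too high.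

The saddle point stays the same from here on. Only the kind of energy changes, one move at a time.

My first move reaches a barrier that comes to 4.1 kcal/mol above the separated molecules, in electronic energy with zero-point energy at ωB97M-V/def2-TZVP//B3LYP-D3(BJ)/def2-SVP in the gas phase. The next move brings me to a barrier that comes to 3.7 kcal/mol above the separated molecules, in enthalpy at ωB97M-V/def2-TZVP//B3LYP-D3(BJ)/def2-SVP in the gas phase. Then I cross to the free energy and write down a barrier that comes to 17.4 kcal/mol above the separated molecules, in free energy (harmonic, 1 atm) at ωB97M-V/def2-TZVP//B3LYP-D3(BJ)/def2-SVP in the gas phase. Treating the low modes differently gives a barrier that comes to 17.9 kcal/mol above the separated molecules, in free energy (low modes after Grimme, 1 atm) at ωB97M-V/def2-TZVP//B3LYP-D3(BJ)/def2-SVP in the gas phase.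

One choice remains. The standard state of a free energy for dissolved species is the reference concentration at which each species is counted.

I switch it and note a barrier that comes to 15.5 kcal/mol above the separated molecules, in free energy (harmonic, 1 M) at ωB97M-V/def2-TZVP//B3LYP-D3(BJ)/def2-SVP in the gas phase. With the low modes treated as before, I land on a barrier that comes to 16.1 kcal/mol above the separated molecules, in free energy (low modes after Grimme, 1 M) at ωB97M-V/def2-TZVP//B3LYP-D3(BJ)/def2-SVP in the gas phase.

Where does the step lead? I go to the far end of the path.

The step has a reaction energy of -112.0 kcal/mol between the minima at the two ends of the path, in electronic energy at ωB97M-V/def2-TZVP//B3LYP-D3(BJ)/def2-SVP in the gas phase. It also has a reaction energy of -107.2 kcal/mol between the minima at the two ends of the path, in electronic energy at B3LYP-D3(BJ)/def2-SVP in the gas phase. The two sides show a reaction energy of -117.3 kcal/mol between the separate, relaxed molecules of the two sides, in electronic energy at ωB97M-V/def2-TZVP//B3LYP-D3(BJ)/def2-SVP in the gas phase. The blind forecast of -77.0 kcal/mol for the reaction energy in electronic energy between the separate, relaxed molecules of the two sides at ωB97M-V/def2-TZVP//B3LYP-D3(BJ)/def2-SVP in the gas phase came out 40.3 kcal/mol too high.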